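Bonds to make and break: `N[C:2](O)=[O:1].C=[C:5](C)[C:7](C)=O>>C=[C:5](C)[C@@:2](N)(O)[O:1][C:7](C)=O`, with the labels on C2, O1, C5 and C7. The steps of one class all share one pattern of changing bonds between the same elements; in this step a carbon-carbon bond forms, a carbon-oxygen bond forms, a carbon-carbon bond breaks and a carbon-oxygen double bond becomes a single bond; the members are steps that start from two molecules, taken from a public data set and computed anew. The sorting looks at the changing bonds and at which of them share an atom, at nothing beyond in the molecules; the members hold up to 10 non-hydrogen atoms.

The first molecule is carbamic acid. Its C2 carries an amino group, a hydroxyl group and O1, and C2-O1 is drawn as a double bond. The second molecule is an unsaturated methyl ketone. Its C7 is the ketone carbon, bearing a methyl group and an unlabelled, doubly bonded oxygen, and its remaining bond runs to C5. C5 is an alkene carbon, bearing a methyl group and a double bond to a methylene end. Neither molecule carries a formal charge. On the acid side the reacting pair is C2 and O1; on the ketone side it is C7 and C5. The single bond C7-C5 breaks. C5 becomes attached to C2 as the new bond C5-C2 forms, and C7 becomes attached to O1 as the new bond C7-O1 forms. C2-O1 drops to a single bond. At the saddle point, C2, O1, C7 and C5 make up a ring of four atoms. New in the product: C2 is a stereocentre as drawn, bearing nitrogen, two oxygens and the isopropenyl group through C5, and O1 bridges C2 to the acetyl carbon C7, which makes an acetate ester.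

Barriers from the separated molecules, in electronic energy, in the gas phase, on geometries optimised at B3LYP-D3(BJ)/def2-SVP. The barrier of this step: 82.6 kcal/mol at B3LYP/def2-SVP; 75.3 kcal/mol at B3LYP-D3(BJ)/def2-SVP; the move, -7.3 kcal/mol. For that change the class's median is -5.4 kcal/mol over 73 steps computed alike; eight of ten lie between -7.3 kcal/mol and -4.3 kcal/mol; this step lies at the lower edge of that span. For a next step of this class computed alike: add the class's median to the barrier at B3LYP/def2-SVP and allow for 1.9 kcal/mol: in eight of ten or more of these steps the sum lay that near the barrier at B3LYP-D3(BJ)/def2-SVP. This step's own barriers, 82.6 kcal/mol at B3LYP/def2-SVP and 75.3 kcal/mol at B3LYP-D3(BJ)/def2-SVP, differ by 7.3 kcal/mol; the sum with the median, 77.2 kcal/mol, is 1.9 kcal/mol off, within the allowance. This step belongs to the 73 steps counted.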